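We put `NC1C=[CH:3][CH:9]1[CH:8]=[C:1]=O` on the whiteboard next to `NC1C=[CH:3][C:1](=O)[CH:8]=[CH:9]1`, and we begin with the forecaster's first thought. The forecaster pictured a shift of a ring carbon onto the central carbon of the ketene, done in a single event. The forecaster reasoned that this ketene carbon carries a second pi system, and it reasoned that this system could take up the migrating carbon while the carbon-oxygen bond would absorb the displaced electrons. The forecaster thought that such a shift should cost much less than the same shift over a plain allyl unit.

Let us read the drawing ourselves. In the reactant the ring carries an amino group on one saturated carbon and the ketene side chain on the other, C9. Between reactant and product C1-C3 forms and C3-C9 breaks. The reacting atoms C1, C3, C9 and C8 make a ring of four atoms at the saddle point. In the product C1 bears a carbonyl group and belongs to the ring.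

Now the rest of the forecast. The forecaster argued that the small ring should give up part of its stored energy once its bond is stretched. The forecaster held that the amino group could support whatever character develops at C9 (probably a mistake, as the saturated carbon between them blocks conjugation), and it reasoned that this would ease the loosening of the ring bond. The forecaster judged that conjugation of both alkenes with the new carbonyl group should make the product very stable. From all this it expected a barrier of ordinary height for a thermal step. The forecaster expected the new bond to be still long and the old one clearly stretched. The forecaster thought that making and breaking would be about equally advanced, so that the transition state should be central.

We turn to the geometry of the saddle point, where the calculation gives 1.87 Å for C1-C3 and 2.01 Å for C3-C9 at the transition state. A word on terms: by bond order is meant the Wiberg bond order in the IAO basis, by charge the IAO charge, at B3LYP-D3(BJ)/def2-SVP on the data set's geometries. On that footing the calculation gives a C1-C3 bond order of 0.53 at the transition state and a C3-C9 bond order of 0.49. On how far each has come: C1-C3 has made 51% of its change in bond order, and C3-C9 has made 52% of its change in bond order. The two flanking bonds show a C8-C9 bond order of 1.23 and a C1-C8 bond order of 1.43. The calculation also gives a synchronicity of 0.99 at the transition state.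

For the energies we need a convention: unless something else is named, an energy here is an electronic energy at B3LYP-D3/TZVP in the gas phase, and a barrier is counted from the reactant as the data set optimised it on its own. The energies are the RGD1 data set's own, at B3LYP-D3/TZVP; the set assigned the saddle point to this reaction with a trained classifier and reports no path followed from it at a DFT level; bond orders and charges are ours, at B3LYP-D3(BJ)/def2-SVP on the data set's geometries. For the climb the calculation gives a barrier of 53.4 kcal/mol in electronic energy at B3LYP-D3/TZVP in the gas phase (above the reactant as the data set optimised it on its own). For the balance of the two sides it gives a reaction energy of -39.1 kcal/mol in electronic energy at B3LYP-D3/TZVP in the gas phase (between the molecules of the two sides, each as the data set optimised it on its own). For the way back it gives a reverse barrier of 92.4 kcal/mol in electronic energy at B3LYP-D3/TZVP in the gas phase (above the product as the data set optimised it on its own).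

Now we go through the guesses one by one. On the height: the blind forecast of 21.0 kcal/mol for the barrier in electronic energy at B3LYP-D3/TZVP in the gas phase (above the reactant as the data set optimised it on its own) came out 32.4 kcal/mol too low. On the forming bond: the blind forecast of 2.20 Å for C1-C3 at the transition state came out 0.33 Å too long. On the breaking bond: the forecast of 2.05 Å for C3-C9 came out 0.04 Å too long, which counts as a hit. On the look of the saddle point: the blind forecast that the transition state would be central holds: the saddle point is central.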